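A: We start at the reactant end, with the ketone `CCC[C:2]1=[C:8](C(F)(F)F)[C@H:7]2CC[C@@H:9]1[C:3]2=[O:4]`. Its skeleton is a six-membered carbon ring spanned by a one-carbon carbonyl bridge.

B: Place the atoms for me.

A: C3 is the carbonyl carbon, double-bonded to O4 and joined to the two bridgeheads, C7 and C9. C7 is bonded to C8, which carries the trifluoromethyl group. C9 is bonded to C2, which carries the propyl chain. C2 and C8 share the ring's double bond, and two methylene groups link C7 and C9 on the other side of the ring.

B: And the step as drawn?

A: Here it is: `CCC[C:2]1=[C:8](C(F)(F)F)[C@H:7]2CC[C@@H:9]1[C:3]2=[O:4]>>CCC[C:2]1=[CH:9]CC[CH:7]=[C:8]1C(F)(F)F.[C-:3]#[O+:4]`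

As drawn, from left to right, this step is a cheletropic loss of carbon monoxide from a cyclic ketone to a diene.

B: Which bonds does the drawing change?

A: C7-C3 and C9-C3 break, and both of them end at C3, so C3 leaves with O4 as carbon monoxide, `[C-]#[O+]`. The ring that stays is the diene `CCC[C:2]1=[CH:9]CC[CH:7]=[C:8]1C(F)(F)F`, with the propyl chain still on C2 and the trifluoromethyl group still on C8. In that diene, C7-C8 rises to a double bond, C2-C9 rises to a double bond, and C8-C2 drops to a single bond; in the carbon monoxide, C3-O4 rises to a triple bond. For the path itself, energies are given in electronic energy at B3LYP-D3(BJ)/def2-SVP in the gas phase and a barrier is counted from the minimum at the reactant end of the path, unless something else is named. Bond orders are Wiberg bond orders in the IAO basis.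

B: How long are C7-C3 and C9-C3 at the opening of the stretch where the bonds change?

A: 1% into the stretch of the path in which the bonds change, the electronic energy at B3LYP-D3(BJ)/def2-SVP in the gas phase stands at 9.2 kcal/mol above the minimum at the reactant end of the path; C7-C3 is 1.59 Å long (bond order 0.87), C9-C3 is 1.63 Å long (0.85).

B: Where does the transition state lie?

A: 50% of the stretch of the path in which the bonds change lies before the transition state.

B: How high does it stand?

A: The calculation has a barrier that comes to 34.8 kcal/mol above the minimum at the reactant end of the path, in electronic energy at B3LYP-D3(BJ)/def2-SVP in the gas phase. Beside it stands a barrier that comes to 38.1 kcal/mol above the minimum at the reactant end of the path, in electronic energy at ωB97M-V/def2-TZVP//B3LYP-D3(BJ)/def2-SVP in the gas phase.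

B: How far have the bond changes come there?

A: Judged by how far the bond changes have come at the transition state, 57% on average (under 40% early, over 60% late), the transition state is central; the per cent of the stretch says where it lies on the way, which is another measure. Along the path the bonds change in one stage.

B: And what remains of C7-C3 and C9-C3 beyond the transition state?

A: 98% into the stretch of the path in which the bonds change, the electronic energy at B3LYP-D3(BJ)/def2-SVP in the gas phase stands at 19.9 kcal/mol above the minimum at the reactant end of the path; C7-C3 is 2.62 Å long (bond order 0.05), C9-C3 is 2.64 Å long (0.05). The path goes on beyond the point at 98% of that stretch: the energy there is still 12.1 kcal/mol above the minimum at the product end of the path. The step has a 7.8 kcal/mol reaction energy between the minima at the two ends of the path, in electronic energy at B3LYP-D3(BJ)/def2-SVP in the gas phase.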